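Groups on the reacting atoms first. In `C/[N+:4]([O-:5])=[CH:9]/c1cccs1`, N4 carries a methyl group and a formal positive charge, O5 carries the formal negative charge, and C9 carries a thiophene ring and one hydrogen. In `C/[CH:7]=[CH:6]\C=O`, C7 carries a methyl group and C6 carries a formyl group. The whole step as drawn: `C/[N+:4]([O-:5])=[CH:9]/c1cccs1.C/[CH:7]=[CH:6]\C=O>>C[N:4]1[O:5][C@H:7](C)[C@H:6](C=O)[C@H:9]1c1cccs1`.

The step drawn here, read from left to right, is a 1,3-dipolar cycloaddition of a nitrone to an alkene.

Two bonds form, C9-C6 and O5-C7, and a ring of five atoms closes through N4, O5, C7, C6 and C9. C6-C7 drops to a single bond, and so does C9-N4. The transition state is endo, with the formyl group as the reference group, and s-cis at the carbonyl group on C6.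

How high is the barrier of this step? What becomes of that number when the kind of energy is swapped? And what happens on the same geometries at other levels?

A convention before any number: energies are given in electronic energy at ωB97M-V/def2-TZVP//B3LYP-D3(BJ)/def2-SVP in the gas phase, unless something else is named, and a barrier is counted from the complex of the two partners. The saddle point of this cycloaddition has a barrier in electronic energy above the complex of the two partners at ωB97M-V/def2-TZVP//B3LYP-D3(BJ)/def2-SVP in the gas phase that comes to 18.4 kcal/mol.

Now the kinds of energy, one at a time. The next entry for the same saddle point is a barrier in electronic energy with zero-point energy above the complex of the two partners at ωB97M-V/def2-TZVP//B3LYP-D3(BJ)/def2-SVP in the gas phase that comes to 19.0 kcal/mol. Then comes a barrier in enthalpy above the complex of the two partners at ωB97M-V/def2-TZVP//B3LYP-D3(BJ)/def2-SVP in the gas phase that comes to 17.9 kcal/mol.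

The free energy of activation is the gap in Gibbs energy between the saddle point and the starting point, that is, the enthalpy of activation minus temperature times the entropy of activation.

For this step the calculation arrives at a barrier in free energy (harmonic, 1 atm) above the complex of the two partners at ωB97M-V/def2-TZVP//B3LYP-D3(BJ)/def2-SVP in the gas phase that comes to 21.3 kcal/mol. Treating the low modes differently brings a barrier in free energy (low modes after Grimme, 1 atm) above the complex of the two partners at ωB97M-V/def2-TZVP//B3LYP-D3(BJ)/def2-SVP in the gas phase that comes to 20.4 kcal/mol. On the other standard state, the two treatments have a barrier in free energy (harmonic, 1 M) above the complex of the two partners at ωB97M-V/def2-TZVP//B3LYP-D3(BJ)/def2-SVP in the gas phase that comes to 21.3 kcal/mol and a barrier in free energy (low modes after Grimme, 1 M) above the complex of the two partners at ωB97M-V/def2-TZVP//B3LYP-D3(BJ)/def2-SVP in the gas phase that comes to 20.4 kcal/mol.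

Next, the levels, with the structures left as they are. Side by side, on the geometries optimised at B3LYP-D3(BJ)/def2-SVP, the saddle point's and those of the minima on both sides, the barrier in electronic energy above the complex of the two partners in the gas phase comes to 18.2 kcal/mol at B3LYP-D3(BJ)/def2-SVP, 17.5 kcal/mol at M06-2X/6-311+G(d,p), 18.9 kcal/mol at M06-2X/def2-TZVP, 18.2 kcal/mol at ωB97X-D/def2-SVP and 18.4 kcal/mol at ωB97M-V/def2-TZVP. Set against the geometry's own level, in electronic energy in the gas phase, the change from B3LYP-D3(BJ)/def2-SVP to M06-2X/6-311+G(d,p)//B3LYP-D3(BJ)/def2-SVP moves the barrier, counted from the complex of the two partners, by 0.7 kcal/mol, which counts as about the same. For the second comparison, in electronic energy in the gas phase, the change from B3LYP-D3(BJ)/def2-SVP to M06-2X/def2-TZVP//B3LYP-D3(BJ)/def2-SVP moves the barrier, counted from the complex of the two partners, by 0.7 kcal/mol, which counts as about the same. And for the third, in electronic energy in the gas phase, the change from B3LYP-D3(BJ)/def2-SVP to ωB97X-D/def2-SVP//B3LYP-D3(BJ)/def2-SVP moves the barrier, counted from the complex of the two partners, by 0.0 kcal/mol, which counts as about the same.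

Last question: where does the step lead?

The step has a reaction energy of -16.1 kcal/mol in electronic energy between the minima at the two ends of the path at ωB97M-V/def2-TZVP//B3LYP-D3(BJ)/def2-SVP in the gas phase.

The geometry's own level finds a reaction energy of -4.9 kcal/mol in electronic energy between the minima at the two ends of the path at B3LYP-D3(BJ)/def2-SVP in the gas phase.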